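`C/[CH:5]=[CH:3]\[CH:7]=[CH2:8].FC(F)[CH:9]=[O:2]`

I look at the drawing before anything else. A methyl group sits on C5, one end of the diene. The other end, C8, is a plain methylene. On the carbonyl partner, a difluoromethyl group sits on C9, and O2 carries no further group.

The step is `C/[CH:5]=[CH:3]\[CH:7]=[CH2:8].FC(F)[CH:9]=[O:2]>>C[C@@H:5]1[CH:3]=[CH:7][CH2:8][O:2][C@H:9]1C(F)F`.

As drawn, from left to right, this step is a hetero-Diels-Alder reaction of a diene with a heterodienophile.

I read the changes off the two sides. C5-C9 forms and C8-O2 forms. C9-O2 drops to a single bond. C5-C3 drops to a single bond, and so does C7-C8. C3-C7 rises to a double bond.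

Now the geometry. The saddle point and the minima on both sides were optimised at B3LYP-D3(BJ)/def2-SVP, and every other level is a single point on those geometries. At the saddle point the reacting atoms form a ring of six atoms, and the transition state is endo.

Three questions are open, and I write them down. How high is the barrier at each level? What reaction energy does each level give? How far does each barrier stand from the one at the geometry's own level?

The level is B3LYP-D3(BJ)/def2-SVP in the gas phase, the energies are given in electronic energy and a barrier is counted from the separated molecules, unless something else is named. I start from home: the calculation gives a barrier of 17.7 kcal/mol at B3LYP-D3(BJ)/def2-SVP in the gas phase, in electronic energy, above the separated molecules.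

Now I keep the structures and change the level. I begin with a barrier of 15.5 kcal/mol at PBE0-D3(BJ)/def2-SVP//B3LYP-D3(BJ)/def2-SVP in the gas phase, in electronic energy, above the separated molecules. Next I note a barrier of 18.8 kcal/mol at PBE0-D3(BJ)/def2-TZVP//B3LYP-D3(BJ)/def2-SVP in the gas phase, in electronic energy, above the separated molecules. Then comes a barrier of 22.9 kcal/mol at ωB97X-D/6-311+G(d,p)//B3LYP-D3(BJ)/def2-SVP in the gas phase, in electronic energy, above the separated molecules. I close the list with a barrier of 24.9 kcal/mol at ωB97X-D/def2-TZVP//B3LYP-D3(BJ)/def2-SVP in the gas phase, in electronic energy, above the separated molecules.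

I turn to the product side and take the levels in the same order. I start with a reaction energy of -33.1 kcal/mol at B3LYP-D3(BJ)/def2-SVP in the gas phase, in electronic energy, between the separate, relaxed molecules of the two sides. The next entry is a reaction energy of -41.5 kcal/mol at PBE0-D3(BJ)/def2-SVP//B3LYP-D3(BJ)/def2-SVP in the gas phase, in electronic energy, between the separate, relaxed molecules of the two sides. After it I write a reaction energy of -35.0 kcal/mol at PBE0-D3(BJ)/def2-TZVP//B3LYP-D3(BJ)/def2-SVP in the gas phase, in electronic energy, between the separate, relaxed molecules of the two sides. Then comes a reaction energy of -32.3 kcal/mol at ωB97X-D/6-311+G(d,p)//B3LYP-D3(BJ)/def2-SVP in the gas phase, in electronic energy, between the separate, relaxed molecules of the two sides. My last entry here is a reaction energy of -30.9 kcal/mol at ωB97X-D/def2-TZVP//B3LYP-D3(BJ)/def2-SVP in the gas phase, in electronic energy, between the separate, relaxed molecules of the two sides.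

That leaves the third question, and I go through the barriers once more, level by level. I commit to the same order. To begin, with B3LYP-D3(BJ)/def2-SVP as the reference, PBE0-D3(BJ)/def2-SVP//B3LYP-D3(BJ)/def2-SVP gives a barrier, counted from the separated molecules, that is 2.2 kcal/mol lower, in electronic energy in the gas phase. Next, with B3LYP-D3(BJ)/def2-SVP as the reference, PBE0-D3(BJ)/def2-TZVP//B3LYP-D3(BJ)/def2-SVP gives a barrier, counted from the separated molecules, that is 1.1 kcal/mol higher, in electronic energy in the gas phase. Then, with B3LYP-D3(BJ)/def2-SVP as the reference, ωB97X-D/6-311+G(d,p)//B3LYP-D3(BJ)/def2-SVP gives a barrier, counted from the separated molecules, that is 5.2 kcal/mol higher, in electronic energy in the gas phase. Finally, with B3LYP-D3(BJ)/def2-SVP as the reference, ωB97X-D/def2-TZVP//B3LYP-D3(BJ)/def2-SVP gives a barrier, counted from the separated molecules, that is 7.2 kcal/mol higher, in electronic energy in the gas phase.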